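Look first at what is drawn, because you can read a good deal before any calculation. The diene is `C[C:6]1=[CH:7]C[CH:5]=[CH:2]1`, a ring of five carbons. A methyl group sits on C6, and C7 is bonded directly to C6. C2 stands between C6 and C5, and a methylene carbon links the two diene ends, C7 and C5. The alkyne is `O=[N+]([O-])[C:9]#[C:3]C(F)(F)F`, with a nitro group on C9 and a trifluoromethyl group on C3.

What can these two partners do? Each diene end takes one alkyne carbon, and you can see at once that there are two ways to pair them. On the para path, C7-C3 and C5-C9 form, and the product is `C[C:6]1=[CH:2][C@@H:5]2C[C@H:7]1[C:3](C(F)(F)F)=[C:9]2[N+](=O)[O-]`. On the meta path, C7-C9 and C5-C3 form, and the product is `C[C:6]1=[CH:2][C@H:5]2C[C@@H:7]1[C:9]([N+](=O)[O-])=[C:3]2C(F)(F)F`. In both products C6-C2 rises to a double bond, C7-C6 and C2-C5 drop to single bonds, and C3-C9 drops to a double bond. The methylene carbon now bridges C7 and C5.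

Which pairing would you pick from the structures alone? The forecaster reasoned that the methyl group on C6 would push electron density mainly onto C7. It thought that C7 would be the nucleophilic end of the diene. It argued that the nitro group would outdo the trifluoromethyl group as an acceptor. It reasoned that C3 would be the electrophilic carbon of the alkyne. The forecaster thought that the para path would pair these two atoms in C7-C3. The forecaster expected that the para path would have the lower barrier.

Unless something else is named, barriers are counted from the separated molecules and given in electronic energy, in the gas phase, at ωB97M-V/def2-TZVP//B3LYP-D3(BJ)/def2-SVP. On the two barriers, the blind forecast that the para path would have the lower barrier does not hold: the barrier in electronic energy above the separated molecules at ωB97M-V/def2-TZVP//B3LYP-D3(BJ)/def2-SVP in the gas phase on the para path, 1.8 kcal/mol, and that on the meta path, 2.2 kcal/mol, are about the same. Put as a gap, the barrier in electronic energy above the separated molecules at ωB97M-V/def2-TZVP//B3LYP-D3(BJ)/def2-SVP in the gas phase of the meta path and that of the para path lie 0.4 kcal/mol apart, which counts as about the same. The para path and the meta path lie too close to name a winner.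

Now walk up to the saddle points themselves. What do they look like? At each transition state the reacting atoms form a ring of six atoms. The bond orders are of Wiberg's kind, in the IAO basis and the charges are IAO charges, at B3LYP-D3(BJ)/def2-SVP. The transition state is early in both paths.

How do the two paths compare at that point? The two paths are about the same in the mean share of their change in bond order that the two forming bonds have made, the charge on C7 and the charge on C5, all at the transition state.

Where, then, do they differ? Look at the synchronicity. The synchronicity at the meta transition state, 0.90, is larger than that at the para transition state, 0.73. On the meta side, at the meta transition state, C5-C3 and C7-C9 are about equally far along.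

Next, take the alkyne carbons, each under its own label. The para transition state has C3 with a charge of -0.09 e at the para transition state and C9 with a charge of 0.00 e. The meta transition state has C3 with a charge of -0.10 e at the meta transition state and C9 with a charge of 0.01 e.

And what of the far end of each path, the two products? The reaction energy in electronic energy between the separate, relaxed molecules of the two sides at ωB97M-V/def2-TZVP//B3LYP-D3(BJ)/def2-SVP in the gas phase on the para path, -60.7 kcal/mol, and that on the meta path, -60.8 kcal/mol, are about the same.

For a last comparison, the barrier in electronic energy above the separated molecules at B3LYP-D3(BJ)/def2-SVP in the gas phase on the para path, -3.9 kcal/mol, and that on the meta path, -3.5 kcal/mol, are about the same.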